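`C[N-:3][N+:6]#[C:9]c1cccc(F)c1.FC(F)(F)[C:5]#[N:1]`

I start with the drawing. One molecule has a methyl group on N3, and N3 carries the formal negative charge. N3 is bonded to N6, which carries the formal positive charge. N6 is triple-bonded to C9. C9 bears a phenyl ring with one fluorine on it, and that fluorine stands meta to the ring carbon joined to C9. So the chain of reacting atoms runs N3, N6, C9, with N6 in the middle. The other molecule has a trifluoromethyl group on C5, and C5 is triple-bonded to N1. That is the cyano group, and C5 and N1 are its two reacting atoms.

Now I write the step out: `C[N-:3][N+:6]#[C:9]c1cccc(F)c1.FC(F)(F)[C:5]#[N:1]>>C[n:3]1[n:6][c:9](-c2cccc(F)c2)[n:1][c:5]1C(F)(F)F`.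

As drawn, from left to right, this step is a 1,3-dipolar cycloaddition of a nitrile imine to a cyano group.

I match the ends. C9 must bond to N1. N3 must bond to C5. So two bonds form, C9-N1 and N3-C5. N6 takes no new bond as drawn. The atoms then read N3, N6, C9, N1, C5 around the new ring, and C5 closes back on N3. The drawn product holds a five-membered ring. The methyl group stays on N3, the trifluoromethyl group stays on C5, and the fluorinated phenyl ring stays on C9. Nothing leaves.

I fix my terms now: what follows is electronic energy at B3LYP-D3(BJ)/def2-SVP in the gas phase, with each barrier counted from the complex of the two partners, wherever nothing else is named. Bond orders are Wiberg bond orders in the IAO basis.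

Along the path the bonds change in one stage.

Where does the transition state lie? The transition state comes at 28% of the stretch of the path in which the bonds change.

My eyes go to C9-N1 and N3-C5 at that spot. 28% of the way along the stretch of the path in which the bonds change, the electronic energy at B3LYP-D3(BJ)/def2-SVP in the gas phase lies 4.3 kcal/mol above the complex of the two partners; C9-N1 measures 2.38 Å (bond order 0.17), N3-C5 measures 2.15 Å (0.25).

Is this transition state early or late? Early or late is judged here by the bond orders: on average the two forming bonds have come 15% of their way at the transition state (early under 40%, late over 60%), which makes it early; the place on the way, in per cent of the stretch, is a second measure.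

How high is the barrier? The climb comes out as a barrier that comes to 4.3 kcal/mol in electronic energy above the complex of the two partners at B3LYP-D3(BJ)/def2-SVP in the gas phase. Beside it stands a barrier that comes to 5.4 kcal/mol in electronic energy above the complex of the two partners at ωB97M-V/def2-TZVP//B3LYP-D3(BJ)/def2-SVP in the gas phase.

I go on toward the close of the stretch, and I read C9-N1 and N3-C5 again. 97% of the way along the stretch of the path in which the bonds change, the electronic energy at B3LYP-D3(BJ)/def2-SVP in the gas phase lies 61.9 kcal/mol below the complex of the two partners; C9-N1 measures 1.48 Å (bond order 1.18), N3-C5 measures 1.40 Å (1.20).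

At 97% of that stretch the path is not yet at its end: the energy there lies 24.5 kcal/mol above the minimum at the product end of the path. The calculation gives a -86.4 kcal/mol reaction energy in electronic energy between the minima at the two ends of the path at B3LYP-D3(BJ)/def2-SVP in the gas phase.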